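The bonds that have to change can be read from the reaction as drawn, `CC[C:4](=[O:3])[C@:6]([O-:8])([OH:1])[CH:7]1CCC1>>CC[C@:4]([O-:3])([C:6](=[O:8])[OH:1])[CH:7]1CCC1`: C7-C4 forms and C6-C7 breaks. C7 belongs to the four-membered ring and stays in that ring, while its link to the chain moves from C6 to the neighbouring C4. In the same step O8-C6 rises to a double bond and C4-O3 drops to a single bond. The negative charge, drawn on O8 on the left, stands on O3 on the right, and C6 ends as the carbon of a carboxylic acid group with O1 as its hydroxyl oxygen. C4, which bears an ethyl group, thereby becomes a carbon with four different substituents. The step drawn here, read from left to right, is a 1,2-shift of a carbon group in the hydroxide adduct of an aliphatic 1,2-diketone, the migration step of the benzilic acid rearrangement.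

How high is the barrier of this shift? How far does the figure move with the kind of energy quoted, and from which minimum is the count to start? Barriers are counted from the reactant at its lowest located minimum; unless something else is named they are given in electronic energy, in a conductor-like polarizable continuum model of water, at ωB97M-V/def2-TZVP//B3LYP-D3(BJ)/ma-def2-SVP (with p functions on hydrogen); the geometries were optimised in that medium too. For the shift of C7, the calculation gives a barrier in electronic energy above the reactant at its lowest located minimum at ωB97M-V/def2-TZVP//B3LYP-D3(BJ)/ma-def2-SVP (with p functions on hydrogen) in a conductor-like polarizable continuum model of water that comes to 24.9 kcal/mol. The first correction is zero-point energy, which brings a barrier in electronic energy with zero-point energy above the reactant at its lowest located minimum at ωB97M-V/def2-TZVP//B3LYP-D3(BJ)/ma-def2-SVP (with p functions on hydrogen) in a conductor-like polarizable continuum model of water that comes to 23.9 kcal/mol. Enthalpy comes next, with a barrier in enthalpy above the reactant at its lowest located minimum at ωB97M-V/def2-TZVP//B3LYP-D3(BJ)/ma-def2-SVP (with p functions on hydrogen) in a conductor-like polarizable continuum model of water that comes to 23.6 kcal/mol. Going from electronic energy to enthalpy at B3LYP-D3(BJ)/ma-def2-SVP (with p functions on hydrogen) in a conductor-like polarizable continuum model of water lowers the barrier, counted from the reactant at its lowest located minimum, by 1.3 kcal/mol. Next in the series stands a barrier in free energy (harmonic, 1 atm) above the reactant at its lowest located minimum at ωB97M-V/def2-TZVP//B3LYP-D3(BJ)/ma-def2-SVP (with p functions on hydrogen) in a conductor-like polarizable continuum model of water that comes to 24.2 kcal/mol. Going from electronic energy to free energy (harmonic, 1 atm) at B3LYP-D3(BJ)/ma-def2-SVP (with p functions on hydrogen) in a conductor-like polarizable continuum model of water moves the barrier, counted from the reactant at its lowest located minimum, by 0.7 kcal/mol, which counts as about the same. The treatment of low modes after Grimme gives each vibration an entropy between that of a harmonic oscillator and that of a free rotor, the closer to the rotor the softer the vibration, while zero-point energy and enthalpy stay harmonic. With this treatment the calculation arrives at a barrier in free energy (low modes after Grimme, 1 atm) above the reactant at its lowest located minimum at ωB97M-V/def2-TZVP//B3LYP-D3(BJ)/ma-def2-SVP (with p functions on hydrogen) in a conductor-like polarizable continuum model of water that comes to 24.2 kcal/mol. The standard state is the remaining setting, and it brings a barrier in free energy (harmonic, 1 M) above the reactant at its lowest located minimum at ωB97M-V/def2-TZVP//B3LYP-D3(BJ)/ma-def2-SVP (with p functions on hydrogen) in a conductor-like polarizable continuum model of water that comes to 24.2 kcal/mol and a barrier in free energy (low modes after Grimme, 1 M) above the reactant at its lowest located minimum at ωB97M-V/def2-TZVP//B3LYP-D3(BJ)/ma-def2-SVP (with p functions on hydrogen) in a conductor-like polarizable continuum model of water that comes to 24.2 kcal/mol.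

The reactant here is one anion, so separated partners play no part in the count. The minimum at the reactant end of the path is a starting point of its own. Counted from there, the same saddle point has a barrier in electronic energy above the minimum at the reactant end of the path at ωB97M-V/def2-TZVP//B3LYP-D3(BJ)/ma-def2-SVP (with p functions on hydrogen) in a conductor-like polarizable continuum model of water that comes to 22.5 kcal/mol.

Where does the step lead? The step has a reaction energy in electronic energy between the minima at the two ends of the path at ωB97M-V/def2-TZVP//B3LYP-D3(BJ)/ma-def2-SVP (with p functions on hydrogen) in a conductor-like polarizable continuum model of water that comes to -6.7 kcal/mol. The path has a reaction energy in electronic energy between the minima at the two ends of the path at B3LYP-D3(BJ)/ma-def2-SVP (with p functions on hydrogen) in a conductor-like polarizable continuum model of water that comes to -5.4 kcal/mol.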